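I start from the bonds in `Fc1cc2[c:8]([C:4](=[O:6])[O-:3])[n:2][o:9][c:10]2cc1C(F)(F)F>>[O:6]=[C:4]=[O:3].Fc1cc([C:8]#[N:2])[c:10]([O-:9])cc1C(F)(F)F`. C4-C8 has to break. N2-O9 has to break. That makes two bonds broken, and the drawing marks none as new.

Now I read the reactant. It is one anion, with a five-membered ring fused to a benzene ring. The benzene ring carries a fluorine and a trifluoromethyl group. C8 is in the five-membered ring and holds the carboxylate carbon C4. The negative charge is drawn on O3. N2 is bonded to C8 and to O9, and O9 is bonded to C10 of the benzene ring.

Now the products. C4 leaves with O3 and O6 as carbon dioxide, `O=C=O`. C8 and N2 stay joined, and C8-N2 is drawn as a triple bond in the cyano group of `[N:2]#[C:8]c1cc(F)c(C(F)(F)F)c[c:10]1[O-:9]`. O9 stays on C10 and carries the negative charge there.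

As drawn, from left to right, this step is a Kemp decarboxylation, in which a 1,2-benzisoxazole-3-carboxylate loses carbon dioxide as the N-O bond breaks, drawn as one step.

I have several questions. How high is the barrier? From which point do I count it? How far does the number move when I keep the structures and change the level? What does the surrounding medium do to it? Where does the step end?

I fix my terms: the setting, unless another is named: electronic energy, ωB97M-V/def2-TZVP//B3LYP-D3(BJ)/ma-def2-SVP (with p functions on hydrogen), a conductor-like polarizable continuum model of acetonitrile, with a barrier measured from the reactant at its lowest located minimum; the geometries were optimised in that medium too. In the calculation, the step has a 28.3 kcal/mol barrier above the reactant at its lowest located minimum, in electronic energy at ωB97M-V/def2-TZVP//B3LYP-D3(BJ)/ma-def2-SVP (with p functions on hydrogen) in a conductor-like polarizable continuum model of acetonitrile.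

One anion goes in, and the path begins at a minimum of its own. I take that minimum as a starting point too. The computed step has a 28.3 kcal/mol barrier above the minimum at the reactant end of the path, in electronic energy at ωB97M-V/def2-TZVP//B3LYP-D3(BJ)/ma-def2-SVP (with p functions on hydrogen) in a conductor-like polarizable continuum model of acetonitrile.

Now I hold the structures still and change the level. With the saddle point and the minima on both sides kept as optimised at B3LYP-D3(BJ)/ma-def2-SVP (with p functions on hydrogen), the barrier in electronic energy above the reactant at its lowest located minimum in a conductor-like polarizable continuum model of acetonitrile comes to 20.3 kcal/mol at B3LYP-D3(BJ)/ma-def2-SVP (with p functions on hydrogen), 17.6 kcal/mol at B3LYP-D3(BJ)/def2-TZVP, 29.4 kcal/mol at M06-2X/def2-TZVP and 28.3 kcal/mol at ωB97M-V/def2-TZVP.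

Last comes the surrounding medium. I try three, one at a time. To begin, going from the gas phase to a conductor-like polarizable continuum model of dichloromethane at B3LYP-D3(BJ)/ma-def2-SVP (with p functions on hydrogen), both on the geometries optimised in a conductor-like polarizable continuum model of acetonitrile, in electronic energy, raises the barrier, counted from the reactant at its lowest located minimum, by 10.8 kcal/mol. Next, going from the gas phase to a conductor-like polarizable continuum model of acetonitrile at B3LYP-D3(BJ)/ma-def2-SVP (with p functions on hydrogen), both on the geometries optimised in a conductor-like polarizable continuum model of acetonitrile, in electronic energy, raises the barrier, counted from the reactant at its lowest located minimum, by 12.0 kcal/mol. And finally, going from the gas phase to a conductor-like polarizable continuum model of water at B3LYP-D3(BJ)/ma-def2-SVP (with p functions on hydrogen), both on the geometries optimised in a conductor-like polarizable continuum model of acetonitrile, in electronic energy, raises the barrier, counted from the reactant at its lowest located minimum, by 12.3 kcal/mol.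

I turn to where the step leads.

The step shows a reaction energy that comes to -24.8 kcal/mol between the minima at the two ends of the path, in electronic energy at B3LYP-D3(BJ)/ma-def2-SVP (with p functions on hydrogen) in a conductor-like polarizable continuum model of acetonitrile.

The path has a reaction energy that comes to -25.3 kcal/mol between the minima at the two ends of the path, in electronic energy at ωB97M-V/def2-TZVP//B3LYP-D3(BJ)/ma-def2-SVP (with p functions on hydrogen) in a conductor-like polarizable continuum model of acetonitrile.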